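`CO[C:7](=[CH2:9])[CH-:6][N+:1]#[C:5]c1ccc(Br)cc1`

The one bond that has to be made is C5-C9, and none is drawn as broken: `CO[C:7](=[CH2:9])[CH-:6][N+:1]#[C:5]c1ccc(Br)cc1>>CO[C:7]1=[CH:6][N:1]=[C:5](c2ccc(Br)cc2)[CH2:9]1`. Let us walk along the chain on the board. C5 carries the bromophenyl ring and stands at the end of a triple bond to N1. N1 bears the formal positive charge, and C6 next to it bears the formal negative charge. C6 is joined to C7, which holds the methoxy group, and C7 is doubly bonded to the methylene end, C9. Now we close the chain by joining C9 to C5. C7-C9 drops to a single bond. C6-C7 rises to a double bond. C5-N1 is drawn triple in the reactant and double in the product. What we get is a five-membered ring of N1, C5, C9, C7 and C6, and both formal charges are gone. The step drawn here, read from left to right, is a 1,5-electrocyclisation of a C-vinyl nitrile ylide.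

The saddle point and the minima on both sides are optimised at one level, B3LYP-D3(BJ)/def2-SVP, and every other level we look at is a single point on those geometries. How high is the saddle point above the reactant? What separates the two ends of the step? And how far do these numbers differ from level to level? The level is B3LYP-D3(BJ)/def2-SVP in the gas phase, the energies are given in electronic energy and a barrier is counted from the reactant at its lowest located minimum, unless something else is named. The climb to the saddle point comes out as a barrier of 12.4 kcal/mol above the reactant at its lowest located minimum, in electronic energy at B3LYP-D3(BJ)/def2-SVP in the gas phase. The step as a whole comes with a reaction energy that comes to -42.7 kcal/mol between the reactant and the product, each at its lowest located minimum, in electronic energy at B3LYP-D3(BJ)/def2-SVP in the gas phase.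

Now to the single points. We begin with B3LYP/6-31G(d), which has a different basis set from the geometry's own level. Its single point gives a barrier of 12.3 kcal/mol above the reactant at its lowest located minimum, in electronic energy at B3LYP/6-31G(d)//B3LYP-D3(BJ)/def2-SVP in the gas phase. Beside that climb stands a reaction energy that comes to -43.7 kcal/mol between the reactant and the product, each at its lowest located minimum, in electronic energy at B3LYP/6-31G(d)//B3LYP-D3(BJ)/def2-SVP in the gas phase. Set against B3LYP-D3(BJ)/def2-SVP, B3LYP/6-31G(d)//B3LYP-D3(BJ)/def2-SVP moves the barrier, counted from the reactant at its lowest located minimum, by 0.1 kcal/mol: the two values count as about the same; both barriers are in electronic energy in the gas phase.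

We keep that basis set and turn to another functional, M06-2X/6-31G(d). The calculation finds a barrier of 12.7 kcal/mol above the reactant at its lowest located minimum, in electronic energy at M06-2X/6-31G(d)//B3LYP-D3(BJ)/def2-SVP in the gas phase. With it goes a reaction energy that comes to -50.0 kcal/mol between the reactant and the product, each at its lowest located minimum, in electronic energy at M06-2X/6-31G(d)//B3LYP-D3(BJ)/def2-SVP in the gas phase. Set against B3LYP-D3(BJ)/def2-SVP, M06-2X/6-31G(d)//B3LYP-D3(BJ)/def2-SVP moves the barrier, counted from the reactant at its lowest located minimum, by 0.3 kcal/mol: the two values count as about the same; both barriers are in electronic energy in the gas phase.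

One level remains, with another functional and another basis set: PBE0-D3(BJ)/def2-TZVP. Its single point yields a barrier of 11.1 kcal/mol above the reactant at its lowest located minimum, in electronic energy at PBE0-D3(BJ)/def2-TZVP//B3LYP-D3(BJ)/def2-SVP in the gas phase. The two ends of the step are separated by a reaction energy that comes to -48.0 kcal/mol between the reactant and the product, each at its lowest located minimum, in electronic energy at PBE0-D3(BJ)/def2-TZVP//B3LYP-D3(BJ)/def2-SVP in the gas phase. Set against B3LYP-D3(BJ)/def2-SVP, PBE0-D3(BJ)/def2-TZVP//B3LYP-D3(BJ)/def2-SVP lowers the barrier, counted from the reactant at its lowest located minimum, by 1.3 kcal/mol; both barriers are in electronic energy in the gas phase.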